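A: Start from the drawn reactant, `c1cc([C@H:6]([CH:8]=[CH2:7])[O:2][C:4]#[N:3])ccn1`. C6 is a stereocentre that carries three groups besides its hydrogen: a pyridine ring joined through the carbon opposite the ring nitrogen, the vinyl group made of C8 and C7, and the cyanate oxygen O2. O2 is bonded to C4, and C4 bears the terminal nitrogen N3 by a triple bond.

B: And the product, `c1cc(/[CH:6]=[CH:8]/[CH2:7][N:3]=[C:4]=[O:2])ccn1`?

A: There the nitrogen end is attached to carbon. N3 sits on the methylene C7, the double bond lies between C6 and C8 next to the pyridine ring, and the chain ends in an isocyanate group with O2 as the terminal atom.

B: So list the changes.

A: N3-C7 forms. O2-C6 breaks. C6-C8 rises to a double bond, and C8-C7 drops to a single bond. Within the migrating group the multiple bonding passes from the nitrogen side of C4 to the oxygen side.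

B: Count the atoms involved: O2, C4, N3, C7, C8, C6. What shape do they take at the saddle point?

A: The reacting atoms form a ring of six atoms at the transition state.

B: Then the open questions. Do the two ends of that ring change in step, or one after the other? Where on the path does the top lie? How high is it?

A: One convention is needed for the bonds: by bond order is meant the Wiberg bond order in the IAO basis, by charge the IAO charge. As for the sequence, along the path N3-C7 lags behind O2-C6.

B: And the position of the top?

A: In the calculation, the transition state comes at 31% of the stretch of the path in which the bonds change.

B: Now the height. State the convention for the energies.

A: Here it is: what follows is electronic energy at B3LYP-D3(BJ)/def2-SVP in the gas phase wherever nothing else is named, with each barrier counted from the minimum at the reactant end of the path. The computed path passes over a 10.6 kcal/mol barrier in electronic energy above the minimum at the reactant end of the path at B3LYP-D3(BJ)/def2-SVP in the gas phase.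

B: Is there a second value on the same geometry?

A: Yes, the single-point treatment yields a 16.1 kcal/mol barrier in electronic energy above the minimum at the reactant end of the path at ωB97M-V/def2-TZVP//B3LYP-D3(BJ)/def2-SVP in the gas phase.

B: Let us walk along the path itself. Beyond the top, I want to see both ends of the ring side by side, the oxygen end at C6 and the nitrogen end at C7. How long are the two contacts, and what bond orders go with them?

A: Near the middle of the stretch: 51% into the stretch of the path in which the bonds change, the electronic energy at B3LYP-D3(BJ)/def2-SVP in the gas phase stands at 8.0 kcal/mol above the minimum at the reactant end of the path; N3-C7 is 2.32 Å long (bond order 0.28), O2-C6 is 2.25 Å long (0.17).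

B: The reader can set those two lengths and two bond orders against each other. What is left to look at?

A: The product end, where the question is whether the nitrogen has settled on C7 and how far the oxygen stands from C6.

B: And where the energy stands there, relative to the start.

A: Close to the end of the stretch: 98% into that stretch the energy stands at -19.4 kcal/mol; N3-C7 is 1.53 Å long (bond order 0.88), O2-C6 is 2.67 Å long (0.01).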